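`C1CO[B:3]([CH2:2][CH:5]=[CH2:9])O1.FC(F)C[CH:7]=[O:1]`

Ring of six atoms to keep in view: B3, O1, C7, C9, C5, C2. The step as drawn: `C1CO[B:3]([CH2:2][CH:5]=[CH2:9])O1.FC(F)C[CH:7]=[O:1]>>FC(F)C[C@@H:7]([CH2:9][CH:5]=[CH2:2])[O:1][B:3]1OCCO1`. As drawn, from left to right, this step is an allylboration of an aldehyde.

Left side, two molecules. `[CH2:9]=[CH:5][CH2:2][B:3]1OCCO1` is a boronate ester: B3 sits in a five-membered ring with two oxygens and two methylene carbons, and its third substituent is an allyl group attached through C2, with C5 the inner alkene carbon and C9 the terminal one. `[O:1]=[CH:7]CC(F)F` is the aldehyde: C7 is the carbonyl carbon and O1 its oxygen. C7 also bears a methylene carbon that carries a difluoromethyl group, which puts both fluorines on the carbon two bonds from C7.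

Right side, one molecule, `[CH2:2]=[CH:5][CH2:9][C@H:7](CC(F)F)[O:1][B:3]1OCCO1`: a borate ester in which B3 is bonded to three oxygens, O1 being the new one. C7 is now a stereocentre, drawn with one configuration.

The new bonds: C9-C7 forms and B3-O1 forms. C2-B3 breaks. C5-C2 rises to a double bond, C9-C5 drops to a single bond, and O1-C7 drops to a single bond. The allyl carbon that ends up on C7 is C9, the end remote from boron, and C2 becomes the methylene end of a new terminal alkene.

A single level serves throughout, B3LYP-D3(BJ)/def2-SVP in the gas phase, for geometries and harmonic frequencies too; throughout this class two molecules become one; each reaction energy is the difference between the separate, relaxed molecules of the two sides: what the product side has, less what the reactant side has; each species counts as an ideal gas at 1 atm, 298.15 K. The correction of this step is +18.8 kcal/mol: its reaction energy is -46.3 kcal/mol in electronic energy and -27.5 kcal/mol in free energy. By itself the entropy term is +15.2 kcal/mol: of two molecules' translation and rotation only one molecule's is left in the product; zero-point energy and thermal enthalpy make up the other +3.6 kcal/mol of the correction. Leaving the class aside and counting all 22,021 computed steps in which two molecules become one, none larger than 28 non-hydrogen atoms, the corrections centre on a median of +18.1 kcal/mol, with four in five between +16.1 kcal/mol and +19.7 kcal/mol; for a step whose class is not counted, that gives: electronic reaction energy plus 18.1 kcal/mol, margin 2.0 kcal/mol. The margin is too narrow for some kinds of joining, though, whose correction is only about 15 kcal/mol. In this class by itself 98 steps are counted: a median correction of +16.9 kcal/mol, with four in five from +15.9 kcal/mol to +18.5 kcal/mol; this step's own correction lies over that range. On a further step of the class the estimate of the reaction energy in free energy is its electronic reaction energy plus 16.9 kcal/mol, give or take 1.6 kcal/mol (how far that range reaches from its median); it is the correction's spread that the margin measures: how accurate the reaction energy is at this level is another matter. For this step the count of molecules alone leads to -28.2 kcal/mol, the calculation to -27.5 kcal/mol: a gap of 0.7 kcal/mol, inside the count's margin of 2.0 kcal/mol. Worked with the class's median, -46.3 kcal/mol plus 16.9 kcal/mol comes to -29.4 kcal/mol, 1.9 kcal/mol from the computed -27.5 kcal/mol, outside the class's margin of 1.6 kcal/mol; here the coarser rule comes nearer.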